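The forecaster saw the two drawn structures, the list of bonds that change, the chair shape of the saddle point and the setting of the question; it saw no energy, no length and no bond order. The reactant is `CS(=O)(=O)[c:5]1[cH:7][cH:3][c:10]([O:1][CH2:13][CH:8]=[CH2:4])[cH:9][cH:6]1`, an allyl aryl ether with a methylsulfonyl group on C5, the ring position opposite C10. The product is `CS(=O)(=O)[C:5]1=[CH:7][C@H:3]([CH2:4][CH:8]=[CH2:13])[C:10](=[O:1])[CH:9]=[CH:6]1`. Reading one against the other, O1-C13 breaks and C3-C4 forms, so the allyl chain leaves the oxygen and arrives, turned end for end, on the ring carbon next to C10. The atoms O1, C13, C8, C4, C3 and C10 make up the ring of six at the saddle point. In the drawings C10-O1 rises to a double bond, C13-C8 rises to a double bond and C8-C4 drops to a single bond. The remaining changes run through C7, C5, C6 and C9, outside that ring.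

The forecaster reasoned that the product, a dienone with an interrupted ring, should lie above the ether. It reasoned that this should push the barrier above that of an aliphatic allyl vinyl ether. The forecaster thought that the methylsulfonyl group would do nothing to help the ring carbon take up the allyl end, so that the barrier should stand a little above that of the unsubstituted ether. It also expected a cost for closing a flexible chain into a cyclic array. For the geometry the forecaster expected bond breaking to run somewhat ahead of bond making, with the oxygen-carbon bond stretched and the new carbon-carbon contact still the longer of the two. The forecaster judged that both partial bonds would stand at intermediate lengths with the ring only partly changed, and it concluded that the saddle point should be central.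

The geometry comes before the energies. For the new bond the optimised saddle point has C3-C4 at 2.21 Å at the transition state, on the way to C3-C4 at 1.57 Å at the product end of the path. The blind forecast of 2.18 Å for C3-C4 at the transition state was 0.03 Å too short, which counts as a hit. The ether bond starts from O1-C13 at 1.42 Å at the reactant end of the path, and the saddle point shows O1-C13 at 2.16 Å at the transition state. On this bond, the forecast of 1.96 Å for O1-C13 was 0.20 Å too short.

How far each bond has come is a question of bond orders; the bond orders are of Wiberg's kind, in the IAO basis and the charges are IAO charges, at B3LYP-D3(BJ)/def2-SVP. The ring of six carries a C3-C4 bond order of 0.36 at the transition state and an O1-C13 bond order of 0.27. Set against the two ends of the path, C3-C4 has covered 39% of the way to its product bond order, while O1-C13 has covered 71% of the way to its product bond order. Within the allyl chain the calculation finds a C13-C8 bond order of 1.53 and a C8-C4 bond order of 1.42, and at the oxygen end a C10-O1 bond order of 1.47. Over the pair, the two forming and breaking bonds have made 55% of their change in bond order on average. As to where the saddle point lies between the two sides, the blind forecast that the transition state would be central holds: the transition state is central.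

The energies remain. Their convention: the level is ωB97M-V/def2-TZVP//B3LYP-D3(BJ)/def2-SVP in the gas phase and the energies are given in free energy (low modes after Grimme, 1 atm), unless something else is named; a barrier is counted from the reactant at its lowest located minimum. The dienone side comes out with a reaction energy in free energy (low modes after Grimme, 1 atm) between the separate, relaxed molecules of the two sides at ωB97M-V/def2-TZVP//B3LYP-D3(BJ)/def2-SVP in the gas phase that comes to 9.4 kcal/mol. The climb to the saddle point is a barrier in free energy (low modes after Grimme, 1 atm) above the reactant at its lowest located minimum at ωB97M-V/def2-TZVP//B3LYP-D3(BJ)/def2-SVP in the gas phase that comes to 39.7 kcal/mol. The blind forecast of 34.0 kcal/mol for the barrier in free energy (low modes after Grimme, 1 atm) above the reactant at its lowest located minimum at ωB97M-V/def2-TZVP//B3LYP-D3(BJ)/def2-SVP in the gas phase was 5.7 kcal/mol too low.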